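`C[Si](C)(C)Oc1cc[c:9](-[c:7]2[n:6][o:1][c:8](=O)[o:2]2)cn1>>C[Si](C)(C)Oc1cc[c:9]([N:6]=[C:7]=[O:2])cn1.O=[C:8]=[O:1]`

`O=[c:8]1[o:1][n:6][c:7](-[c:9]2ccc(-c3ccccc3)nc2)[o:2]1>>O=[C:8]=[O:1].c1ccc(-c2cc[c:9]([N:6]=[C:7]=[O:2])cn2)cc1`

The pair shown is made of two reactions of a single class: from left to right as drawn, a loss of carbon dioxide from a dioxazolone to an isocyanate (the Lossen type) each time.

The single change between the two structures is the group on the pyridine ring: the trimethylsiloxy member carries a trimethylsiloxy group at the place where the phenyl member carries a phenyl group. On the left-hand side of each reaction stands one molecule, a pyridine that bears a dioxazolone on C9 through the C9-C7 bond. The five-membered dioxazolone ring runs from C7 through N6, O1, C8 and O2 back to C7, and C8 also carries a carbonyl oxygen outside the ring. On the right-hand side stand two molecules: a pyridyl isocyanate, with the chain of N6, C7 and O2 on C9, and carbon dioxide, made up of C8, O1 and the carbonyl oxygen. In both reactions C9-N6 is the new bond. C9-C7, N6-O1 and C8-O2 are lost, and the five-membered ring is gone. C7-O2 rises to a double bond, and O1-C8 rises to a double bond. On both sides of each reaction the changed group stands on the pyridine carbon next to the ring nitrogen, three ring bonds from C9. That carbon is no atom whose bonds change, and it has no such atom as a neighbour.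

The level B3LYP-D3(BJ)/def2-SVP and electronic energy are common to the four reaction energies; the structures of reactants and products were optimised once, in the gas phase, and both media use them; a difference of 1.0 kcal/mol or less is too close to call; above that, the lower reaction energy is the more negative or less positive one; either member's reaction energy is a difference between the separate, relaxed molecules of the two sides: right-hand side less left-hand side.

The trimethylsiloxy member has a reaction energy of -39.5 kcal/mol in the gas phase, the phenyl member one of -41.3 kcal/mol, so that the phenyl member lies 1.8 kcal/mol lower.

In a conductor-like polarizable continuum model of acetonitrile the reaction energy of the trimethylsiloxy member is -38.6 kcal/mol and that of the phenyl member -40.6 kcal/mol; the difference comes to 2.0 kcal/mol, and the lower value belongs to the phenyl member.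

The difference, the phenyl member's reaction energy less the trimethylsiloxy member's, is what a formal exchange would cost or give: the phenyl member's reaction forwards together with the trimethylsiloxy member's backwards.

The trimethylsiloxy member's reaction energy shifts by +0.9 kcal/mol between the gas phase and the conductor-like model of acetonitrile; the phenyl member's shifts by +0.7 kcal/mol; the difference between the two changes by 0.2 kcal/mol, from -1.8 kcal/mol to -2.0 kcal/mol.

For this class the count runs over 269 pairs, which draw on 190 reactions: the median shift of a reaction energy is 1.1 kcal/mol in size, the median change of a difference 0.2 kcal/mol; eight in ten differences change by 0.5 kcal/mol or less; of 104 pairs with a lower member in the gas phase, that member is still the lower in the conductor-like model of acetonitrile in 96, the other one in none, and the call is too close in 8; that count includes this pair.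

Given a further pair from this class, the difference in the gas phase is kept as the estimate in the conductor-like model of acetonitrile, with 0.5 kcal/mol either way covering eight cases out of ten; of the 104 ranked pairs the ranking survives in 96; for a single reaction energy the median shift is 1.1 kcal/mol, two times the difference's 0.2 kcal/mol or more; whether the continuum model is right in itself, these counts do not say.

This pair's own difference changes by 0.2 kcal/mol between the two settings, within the rule's 0.5 kcal/mol; the ranking is the same both times: the phenyl member lies lower in the gas phase and in the conductor-like model of acetonitrile.

How often such an estimate holds was counted on some computed cases of the class; for further cases it may hold less often.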